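Bonds to make in `Cl/[CH:2]=[CH:9]/[CH:3]=[CH2:8].COC(=O)[C:4](Br)=[CH2:7]>>COC(=O)[C@@:4]1(Br)[CH2:8][CH:3]=[CH:9][C@@H:2](Cl)[CH2:7]1`: C8-C4 and C2-C7, each between two carbons that share no bond on the left-hand side.

The step drawn here, read from left to right, is a Diels-Alder reaction.

On the left stand two molecules. One is a chlorobutadiene, `[CH2:8]=[CH:3]/[CH:9]=[CH:2]/Cl`, a chain of four carbons running C8, C3, C9, C2, with double bonds at C8-C3 and C9-C2. C8 is an unsubstituted methylene end. C2 carries the chlorine and one hydrogen, and the chlorine is drawn trans to C3 across C9-C2. The other is methyl bromoacrylate, `[CH2:7]=[C:4](Br)C(=O)OC`. Its double bond is C4-C7, with C7 an unsubstituted methylene end and C4 carrying both the bromine and the methyl ester group.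

On the right stands one molecule, `COC(=O)[C@@:4]1(Br)[CH2:8][CH:3]=[CH:9][C@@H:2](Cl)[CH2:7]1`, a six-membered carbocycle with the ring atoms C4, C8, C3, C9, C2, C7 in that order. C8-C3, C9-C2 and C4-C7 each drop to a single bond, and C3-C9 rises to a double bond, the one double bond of the ring. C8 and C7 are ring methylene groups. C2, with chlorine and hydrogen, and C4, with bromine and the ester group, are the two stereocentres as drawn.

The energies are electronic, in the gas phase; each reaction energy is taken between the separate, relaxed molecules of the two sides; the geometries come from B3LYP-D3(BJ)/def2-SVP and stay the same at both levels. For this step the calculation gives a reaction energy of -38.6 kcal/mol at B3LYP/def2-SVP and of -50.2 kcal/mol at B3LYP-D3(BJ)/def2-SVP: a shift of -11.6 kcal/mol. For this class (4,069 counted steps), shifts run from -11.3 kcal/mol to -7.7 kcal/mol in eight cases of ten, with a median of -9.3 kcal/mol; among those counted, this step lies under that span. Given a further step of the class, the class's rule gives its reaction energy at B3LYP-D3(BJ)/def2-SVP as the one at B3LYP/def2-SVP less 9.3 kcal/mol, allowing 2.0 kcal/mol, that span's farthest reach from its median; the margin tells how well the one level can stand in for the other in this class, not how accurate either is. This step by the rule: -38.6 kcal/mol less 9.3 kcal/mol comes to -47.9 kcal/mol; at B3LYP-D3(BJ)/def2-SVP the calculation gives -50.2 kcal/mol; the difference, 2.3 kcal/mol, is outside the margin.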